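`C[BH-:6](C)[O+:9]=[CH:3]Cc1ccc(F)cc1`

Boron B6 carries two methyl groups and the hydrogen H6, and it is bonded to the oxygen O9, which bears a formal positive charge against the formal negative charge on B6. O9 is joined by a double bond to C3, and C3 carries one hydrogen of its own and a methylene group leading to a para-fluorophenyl ring. The step as drawn is `C[BH-:6](C)[O+:9]=[CH:3]Cc1ccc(F)cc1>>C[B:6](C)[O:9][CH2:3]Cc1ccc(F)cc1`. The step drawn here, read from left to right, is a hydride shift from boron to carbon in the Lewis adduct of a borane and a carbonyl compound. Reading the two sides against each other, B6-H6 breaks, H6-C3 forms and C3-O9 drops to a single bond. The product has no formal charges, and its boron has three neighbours.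

From the structures one would expect C3 to be strongly electrophilic, with the hydride on boron close at hand. The forecaster reasoned that hydride delivery to a cationic carbon should be intrinsically easy. The forecaster argued that the charge separation of the reactant would be relieved along the whole path. The forecaster expected a fast rearrangement. The forecaster also expected a strongly downhill reaction. It reasoned that a charge-separated reactant would collapse into a neutral molecule. A boron-hydrogen bond and a carbon-oxygen pi bond should give way to a carbon-hydrogen bond and a much stronger boron-oxygen bond.

How high is the saddle point between these two structures? What follows is electronic energy at ωB97M-V/def2-TZVP on geometries from B3LYP-D3(BJ)/def2-SVP in the gas phase wherever nothing else is named, with each barrier counted from the reactant at its lowest located minimum. The calculation gives a barrier of 10.2 kcal/mol in electronic energy above the reactant at its lowest located minimum at ωB97M-V/def2-TZVP//B3LYP-D3(BJ)/def2-SVP in the gas phase. Concerning that height, the blind forecast of 8.0 kcal/mol for the barrier in electronic energy above the reactant at its lowest located minimum at ωB97M-V/def2-TZVP//B3LYP-D3(BJ)/def2-SVP in the gas phase came out 2.2 kcal/mol too low.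

That height is a bare electronic quantity, and the other kinds of energy come in one at a time. Vibrations enter first. Next comes a barrier of 9.2 kcal/mol in electronic energy with zero-point energy above the reactant at its lowest located minimum at ωB97M-V/def2-TZVP//B3LYP-D3(BJ)/def2-SVP in the gas phase. Thermal terms then give a barrier of 9.0 kcal/mol in enthalpy above the reactant at its lowest located minimum at ωB97M-V/def2-TZVP//B3LYP-D3(BJ)/def2-SVP in the gas phase. The first free energy is a barrier of 9.6 kcal/mol in free energy (harmonic, 1 atm) above the reactant at its lowest located minimum at ωB97M-V/def2-TZVP//B3LYP-D3(BJ)/def2-SVP in the gas phase. A different handling of the soft vibrations gives a barrier of 9.5 kcal/mol in free energy (low modes after Grimme, 1 atm) above the reactant at its lowest located minimum at ωB97M-V/def2-TZVP//B3LYP-D3(BJ)/def2-SVP in the gas phase. The standard state names the reference concentration or pressure at which each dissolved or gaseous species is counted in its free energy. The change of reference brings a barrier of 9.6 kcal/mol in free energy (harmonic, 1 M) above the reactant at its lowest located minimum at ωB97M-V/def2-TZVP//B3LYP-D3(BJ)/def2-SVP in the gas phase. Its counterpart is a barrier of 9.5 kcal/mol in free energy (low modes after Grimme, 1 M) above the reactant at its lowest located minimum at ωB97M-V/def2-TZVP//B3LYP-D3(BJ)/def2-SVP in the gas phase.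

All of these figures share one starting point. This reaction has one molecule on each side, so no separated partners enter the count. The path itself offers a starting point of its own, with a barrier of 10.0 kcal/mol in electronic energy above the minimum at the reactant end of the path at ωB97M-V/def2-TZVP//B3LYP-D3(BJ)/def2-SVP in the gas phase.

The last question is where the step leads. The path ends at `CB(C)OCCc1ccc(F)cc1`. The step has a reaction energy of -48.7 kcal/mol in electronic energy between the minima at the two ends of the path at ωB97M-V/def2-TZVP//B3LYP-D3(BJ)/def2-SVP in the gas phase. It also has a reaction energy of -48.5 kcal/mol in electronic energy between the minima at the two ends of the path at B3LYP-D3(BJ)/def2-SVP in the gas phase. The calculation adds a reaction energy of -48.5 kcal/mol in electronic energy between the separate, relaxed molecules of the two sides at ωB97M-V/def2-TZVP//B3LYP-D3(BJ)/def2-SVP in the gas phase. The blind forecast of -38.0 kcal/mol for the reaction energy in electronic energy between the separate, relaxed molecules of the two sides at ωB97M-V/def2-TZVP//B3LYP-D3(BJ)/def2-SVP in the gas phase came out 10.5 kcal/mol too high.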